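`C[C@@:6]1(C(F)F)[CH:2]=[CH:3][O:4]1>>C/[C:6](C(F)F)=[CH:2]/[CH:3]=[O:4]`

`C[C@:6]1(c2ccc(C#N)cc2)[CH:2]=[CH:3][O:4]1>>C/[C:6](c1ccc(C#N)cc1)=[CH:2]/[CH:3]=[O:4]`

The two reactions shown share their class: either one, taken from left to right as drawn, is a four-electron ring opening of a 2H-oxete.

Common to the difluoromethyl member and the 4-cyanophenyl member is a left-hand side built on a four-membered ring of three carbon atoms and one oxygen atom. In both, that ring consists of C6, C2, C3 and O4, with a double bond between C2 and C3 and with a methyl group on C6. The right-hand side of each reaction is an open chain that ends in an aldehyde, with C3 as the aldehyde carbon and O4 as its oxygen. The same changes apply to both reactions: O4-C6 breaks, O4-C3 rises to a double bond, C2-C6 rises to a double bond, and C3-C2 drops to a single bond. The one group changed from member to member is the other substituent on C6: a difluoromethyl group in one reaction, a 4-cyanophenyl group in the other. On the left-hand side this group stands on C6, a ring atom bonded to O4. On the right-hand side it stands on the same atom, now a doubly bonded carbon of the chain. Within the 4-cyanophenyl group, the cyano group stands on the benzene ring opposite the point of attachment, away from the atoms whose bonds change.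

Lower means more negative or less positive, and a lower member is named only where the two differ by more than 1.0 kcal/mol; the structures of reactants and products were optimised once, at B3LYP-D3(BJ)/def2-SVP, and their harmonic frequencies come from that level too; one definition serves both members: right-hand side less left-hand side, taken between the reactant and the product, each at its lowest located minimum; the four reaction energies are computed at B3LYP-D3(BJ)/def2-SVP for the gas phase; in the free energies the temperature is 298.15 K and each molecule is an ideal gas at 1 atm.

Taken in electronic energy, the reaction energy is -24.9 kcal/mol in the difluoromethyl member's case and -27.5 kcal/mol in the 4-cyanophenyl member's; the difference comes to 2.6 kcal/mol, and the lower value belongs to the 4-cyanophenyl member.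

For the reaction energy in free energy the calculation returns -26.5 kcal/mol for the difluoromethyl member and -28.7 kcal/mol for the 4-cyanophenyl member; the 4-cyanophenyl member's reaction energy is the lower of the two, by 2.2 kcal/mol.

On paper, the 4-cyanophenyl member's reaction forwards and the difluoromethyl member's backwards add up to an exchange, whose energy is the 4-cyanophenyl member's reaction energy less the difluoromethyl member's.

From electronic energy to free energy, -1.6 kcal/mol is the shift of the difluoromethyl member's reaction energy and -1.2 kcal/mol that of the 4-cyanophenyl member's: the difference goes from -2.6 kcal/mol to -2.2 kcal/mol, a change of 0.4 kcal/mol.

Within the class (368 counted pairs from 264 reactions), the median sizes are 1.4 kcal/mol for the shift of a reaction energy and 0.4 kcal/mol for the change of a difference; in eight pairs out of ten the change stays at 0.7 kcal/mol or less; 303 pairs can be ranked in electronic energy, and in free energy the ranking is unchanged in 290, reversed in none and lost, as too close, in 13; this pair was itself counted.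

Looking ahead to the next pair of this class, no correction is applied: the difference in electronic energy is taken over in free energy, and eight times out of ten that misses by 0.7 kcal/mol or less; of the 303 ranked pairs the ranking survives in 290; one reaction energy alone shifts by 1.4 kcal/mol in the median, at least double the 0.4 kcal/mol of a difference; the counts compare one setting with the other and give no verdict on the harmonic treatment.

This pair's own difference changes by 0.4 kcal/mol between the two settings, within the rule's 0.7 kcal/mol; the 4-cyanophenyl member stays the lower member, in electronic energy and in free energy.

How often such an estimate holds was counted on some computed cases of the class; for further cases it may hold less often.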